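`CC(C)(C)O/[C:8]([CH:4]=[CH2:3])=[CH:11]/[CH:2]=[CH:1]\[CH3:9]>>CC(C)(C)O[C:8](=[CH:4]/[CH3:3])/[CH:11]=[CH:2]\[CH:1]=[CH2:9]`

`CC(C)(C)/[C:8]([CH:4]=[CH2:3])=[CH:11]/[CH:2]=[CH:1]\[CH3:9]>>CC(C)(C)[C:8](=[CH:4]/[CH3:3])/[CH:11]=[CH:2]\[CH:1]=[CH2:9]`

One class holds both reactions shown: taken from left to right as drawn, either one is a [1,7]-sigmatropic hydrogen shift.

The one change between the two structures is the group on C8: the tert-butoxy member has a tert-butoxy group there, bonded through its oxygen, and the tert-butyl member has a tert-butyl group, bonded through its quaternary carbon. The left-hand side of each reaction is an open chain of seven carbons, running C3, C4, C8, C11, C2, C1, C9. Its C3 end is a methylene carbon, and its C9 end is a methyl carbon that holds H9. The right-hand side has the two ends exchanged: C3 is a methyl carbon that holds the former H9, and C9 is a methylene carbon. In both reactions, the bond H9-C3 forms and the bond H9-C9 breaks. C9-C1, C2-C11 and C8-C4 each rise to a double bond, while C1-C2, C11-C8 and C4-C3 each drop to a single bond. The changed group sits directly on C8, an atom whose bonds change, on both sides of each reaction. On the left-hand side, C8 is doubly bonded to C11; on the right-hand side, it is doubly bonded to C4. C8 stands two bonds from C3 and four bonds from C9.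

The same structures, those optimised at B3LYP-D3(BJ)/def2-SVP, are used at both levels; neither the kind of energy nor the medium changes: each number is an electronic reaction energy in the gas phase; two reaction energies within 1.0 kcal/mol of each other are too close to call; otherwise the more negative one is named as the lower; for both members the reaction energy is taken between the reactant and the product, each at its lowest located minimum, right-hand side less left-hand side.

Taken at B3LYP-D3(BJ)/def2-SVP, the reaction energy is 0.9 kcal/mol in the tert-butoxy member's case and -0.8 kcal/mol in the tert-butyl member's; the difference comes to 1.7 kcal/mol, and the lower value belongs to the tert-butyl member.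

The reaction energies at ωB97M-V/def2-TZVP are 1.0 kcal/mol (the tert-butoxy member) and -1.4 kcal/mol (the tert-butyl member); the two differ by 2.4 kcal/mol, with the tert-butyl member the lower.

Run the tert-butyl member's reaction forwards and the tert-butoxy member's backwards, on paper: the energy of that exchange is the tert-butyl member's reaction energy less the tert-butoxy member's.

From B3LYP-D3(BJ)/def2-SVP to ωB97M-V/def2-TZVP, +0.1 kcal/mol is the shift of the tert-butoxy member's reaction energy and -0.6 kcal/mol that of the tert-butyl member's: the difference goes from -1.7 kcal/mol to -2.4 kcal/mol, a change of 0.7 kcal/mol.

For this class the count runs over 164 pairs, which draw on 66 reactions: this change of level shifts a reaction energy by 0.7 kcal/mol and the difference within a pair by 1.2 kcal/mol, median sizes; in eight pairs out of ten the difference changes by at most 2.3 kcal/mol; for the 96 pairs that can be ranked at B3LYP-D3(BJ)/def2-SVP, the ranking at ωB97M-V/def2-TZVP is the same in 80, reversed in none and too close to call in 16; this pair is part of that count.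

Given a further pair from this class, take the difference as it stands at B3LYP-D3(BJ)/def2-SVP and use that value at ωB97M-V/def2-TZVP: eight pairs out of ten stay within 2.3 kcal/mol; in 80 of the 96 ranked pairs the lower member stays the same; single reaction energies are shifted no more than differences in this class: 0.7 kcal/mol against 1.2 kcal/mol in the median; the 2.3 kcal/mol reflects how the differences scatter, not how accurate either level is.

In this pair the difference changes by 0.7 kcal/mol, within the rule's 2.3 kcal/mol; the ranking is the same both times: the tert-butyl member lies lower at B3LYP-D3(BJ)/def2-SVP and at ωB97M-V/def2-TZVP.

How often such an estimate holds was counted on some computed cases of the class; for further cases it may hold less often.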